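The ethoxycarbonyl member: `CCOC(=O)[C:3]1=[C:8](C)[CH2:9][C:4](=[O:1])[CH2:2]1>>CCOC(=O)[C:3]([C:8](C)=[CH2:9])=[CH2:2].[C-:4]#[O+:1]`

The 4-methoxyphenyl member: `COc1ccc([C:3]2=[C:8](C)[CH2:9][C:4](=[O:1])[CH2:2]2)cc1>>COc1ccc([C:3]([C:8](C)=[CH2:9])=[CH2:2])cc1.[C-:4]#[O+:1]`

One class holds both reactions shown: taken from left to right as drawn, either one is a cheletropic loss of carbon monoxide from a cyclic ketone to a diene.

Same core in both: a five-membered carbon ring with a ketone in it, a ring double bond and a methyl group. Round the ring by label: C4 carries O1, C2 is a methylene, C3 is double-bonded to C8, C8 holds the methyl, C9 is the other methylene, and C9 is bonded to C4, which completes the ring. That one molecule is the left-hand side of each reaction. The right-hand side has two molecules in each: carbon monoxide, made of C4 and O1, and an open-chain diene running C2, C3, C8, C9, with a methylene at either end.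

Bonds, told once for both members: C9-C4 and C2-C4 break, so the ring is open and C4 is bonded to O1 alone. C3-C2 and C9-C8 each rise to a double bond, and C8-C3 drops to a single bond. C4-O1, double on the left-hand side, is drawn triple on the right-hand side, with a formal negative charge on C4 and a formal positive charge on O1.

The one changed group is the substituent on C3. The ethoxycarbonyl member has an ethyl ester there, joined through its carbonyl carbon; the 4-methoxyphenyl member has a benzene ring, joined through a ring carbon, with the methoxy group on the opposite ring carbon. On each side of both reactions the group stands directly on C3, an atom whose bonds change, and C3 is next to C2, which is bonded to C4 on the left-hand side.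

The structures of reactants and products were optimised once, in the gas phase, and both media use them; the level B3LYP-D3(BJ)/def2-SVP and electronic energy are common to the four reaction energies; a difference of 1.0 kcal/mol or less is too close to call; above that, the lower reaction energy is the more negative or less positive one; both reaction energies are defined alike: the difference between the separate, relaxed molecules of the two sides, with the left-hand side subtracted. In the gas phase, 35.9 kcal/mol is computed as the reaction energy of the ethoxycarbonyl member, 33.0 kcal/mol as that of the 4-methoxyphenyl member, so that the 4-methoxyphenyl member lies 2.9 kcal/mol lower. For the reaction energy in a conductor-like polarizable continuum model of acetonitrile the calculation returns 38.6 kcal/mol for the ethoxycarbonyl member and 35.6 kcal/mol for the 4-methoxyphenyl member: the 4-methoxyphenyl member is lower in reaction energy by 3.0 kcal/mol. The difference, the 4-methoxyphenyl member's reaction energy less the ethoxycarbonyl member's, is what a formal exchange would cost or give: the 4-methoxyphenyl member's reaction forwards together with the ethoxycarbonyl member's backwards. From the gas phase to the conductor-like model of acetonitrile, +2.7 kcal/mol is the shift of the ethoxycarbonyl member's reaction energy and +2.6 kcal/mol that of the 4-methoxyphenyl member's: the difference goes from -2.9 kcal/mol to -3.0 kcal/mol, a change of 0.1 kcal/mol. For this class the count runs over 320 pairs, which draw on 264 reactions: one reaction energy shifts by 2.3 kcal/mol and a pair's difference by 0.4 kcal/mol (median sizes); in eight pairs out of ten the difference changes by 0.9 kcal/mol at most; of 192 pairs with a lower member in the gas phase, that member is still the lower in the conductor-like model of acetonitrile in 175, the other one in none, and the call is too close in 17; that count includes this pair. On a further pair from this class, carry the difference in the gas phase over unchanged; eight times out of ten the difference in the conductor-like model of acetonitrile lies within 0.9 kcal/mol of that; in 175 of the 192 ranked pairs the lower member stays the same; one reaction energy alone shifts by 2.3 kcal/mol in the median, at least double the 0.4 kcal/mol of a difference; agreement between the two settings is counted; the accuracy of the continuum model is a separate matter. In this pair the difference changes by 0.1 kcal/mol, within the rule's 0.9 kcal/mol; in the gas phase as in the conductor-like model of acetonitrile, the lower reaction energy belongs to the 4-methoxyphenyl member.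

How often such an estimate holds was counted on some computed cases of the class; for further cases it may hold less often.

B3LYP-D3(BJ)/def2-SVP puts the gas-phase reaction energies too high: on the same geometries ωB97M-V/def2-TZVP gives +30.4 kcal/mol for the ethoxycarbonyl member and +27.0 kcal/mol for the 4-methoxyphenyl member.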